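Two amino groups stand on the carbons flanking the ring nitrogen, and a hydroxy group stands on a carbon neighbouring one of them, in the reaction `N[c:2]1[nH][c:1](N)[c:9](O)[cH:3]1>>N[C@@:2]12N[C@:1]1(N)[C:9](O)=[CH:3]2`. A carbon-carbon bond forms, an aromatic carbon-carbon bond becomes a double bond, two aromatic carbon-carbon bonds become single bonds and two aromatic carbon-nitrogen bonds become single bonds: this pattern the step shares with the other members of its class, steps that start from one molecule, all from two public data sets, all recomputed at one level. Membership goes by the changing bonds and by which of them share an atom, not by what else the molecule bears; the largest member has 9 non-hydrogen atoms. The reactant `N[c:2]1[cH:3][c:9](O)[c:1](N)[nH]1` is a pyrrole whose five-membered ring runs from C2 through the ring nitrogen to C1, then on through C9 and C3 and back to C2. C1 and C2 are the two carbons bonded to that nitrogen, and each bears an amino group. C9 is bonded to C1 and bears the hydroxy group, while C3 is bonded to C2 and bears a hydrogen. The ring nitrogen bears a hydrogen as well. In the reactant, C1 and C2 have no bond to each other. Across the ring, C1-C2 forms. C1-C9 drops to a single bond, C2-C3 drops to a single bond, and C9-C3 rises to a double bond. The product is `N[C@:2]12[CH:3]=[C:9](O)[C@@:1]1(N)N2`. Its new bond is the shared edge of two rings: a three-membered ring closed by the nitrogen and a four-membered ring of carbon atoms. C1 and C2 now each bear four single bonds: to the amino group, the nitrogen, each other and one further ring carbon. The new double bond carries the hydroxy group at C9 and the hydrogen at C3. The two barriers told here count from the minimum at the reactant end of the path; in this class one molecule passes through the saddle point; all at B3LYP-D3(BJ)/def2-SVP, geometries and harmonic frequencies too, as an ideal gas at 298.15 K and 1 atm. Three terms lead from the electronic barrier to the free energy of activation: zero-point energy, thermal enthalpy, and minus the temperature times the entropy, each as a change. This step's barrier is 81.5 kcal/mol in electronic energy and 80.8 kcal/mol in free energy: a correction of -0.7 kcal/mol. Among 58 steps of this class the correction runs from -2.8 kcal/mol to -0.9 kcal/mol in four cases of five, with -1.8 kcal/mol as its median; the step told here lies over that range. To estimate a further step of this class, take 1.8 kcal/mol off its electronic barrier and expect to be within 1.0 kcal/mol, as for at least four in five counted steps. Here: 79.7 kcal/mol with the median correction, 80.8 kcal/mol by the calculation: 1.1 kcal/mol apart, outside the margin.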